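`C=[C:8](C)[CH3:7].N[NH2:9]`

The bonds to be made and broken run between four named atoms, C7, C8, N9 and H9, in the reaction `C=[C:8](C)[CH3:7].N[NH2:9]>>C=[C:8](C)[NH:9]N.[CH4:7]`. This step is classed by the bonds that change in it: a carbon-hydrogen bond forms, a carbon-nitrogen bond forms, a carbon-carbon bond breaks and a hydrogen-nitrogen bond breaks; the other members are steps that start from two molecules, taken from a public data set and computed anew, that share this pattern. Membership goes by the changing bonds and by which of them share an atom, not by what else the molecules bear; the largest member has 10 non-hydrogen atoms. One molecule is isobutene, `C=[C:8](C)[CH3:7]`, an alkene of four carbon atoms. Its central carbon C8 carries three carbon neighbours: a methylene end through the double bond, an unlabelled methyl group and the methyl carbon C7, which bears three hydrogen atoms. The other molecule is hydrazine, `N[NH2:9]`, two nitrogen atoms joined by a single bond, each with two hydrogen atoms. N9 is one of these nitrogen atoms, and its neighbours are the other nitrogen, H9 and one further hydrogen. The bond C7-C8 breaks, which parts the methyl carbon C7 from the alkene skeleton. The bond N9-H9 breaks, and C7-H9 forms, which puts H9 on carbon. C8-N9 forms, joining the hydrazine nitrogen to the central carbon of the alkene. At the saddle point, C7, H9, N9 and C8 form a ring of four atoms. The products are `C=[C:8](C)[NH:9]N`, in which the new bond gives C8 the neighbour N9 in the place of C7 and N9 keeps one hydrogen, and `[CH4:7]`, methane, in which C7 bears four hydrogen atoms, the former H9 among them. Both barriers count from the separated molecules, at B3LYP-D3(BJ)/def2-SVP, with geometries and harmonic frequencies of that level, as ideal gases at 298.15 K and 1 atm each; in this class two molecules meet at the saddle point. From electronic to Gibbs free energy a barrier adds three changes: zero-point energy, thermal enthalpy, and entropy times minus the temperature. A correction of +9.3 kcal/mol leads from this step's barrier of 74.9 kcal/mol in electronic energy to 84.2 kcal/mol in free energy. +11.1 kcal/mol is the entropy term by itself: where two molecules moved and turned freely, one unit does so at the saddle point, and the rest has become vibration. 88 steps counted for the class: a median correction of +9.7 kcal/mol, four in five between +8.3 kcal/mol and +11.2 kcal/mol; this step's correction lies inside that range. For a further step of the class: its electronic barrier plus 9.7 kcal/mol, margin 1.5 kcal/mol: enough in at least four of five counted steps. The rule's answer for this step is 84.6 kcal/mol, the calculated barrier 84.2 kcal/mol; they part by 0.4 kcal/mol: inside the margin. This step's electronic barrier is better taken from ωB97M-V/def2-TZVP, which on the same geometries gives 82.1 kcal/mol.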